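Take the reaction as drawn, and read off which groups sit on or next to its reacting atoms: `FC(F)[C:9]1=[C:5](c2ccccc2)[C@@H:8]2CC[C@H:6]1[C:2]2=[O:3]>>[O+:3]#[C-:2].FC(F)[C:9]1=[CH:6]CC[CH:8]=[C:5]1c1ccccc1`. As drawn, from left to right, this step is a cheletropic loss of carbon monoxide from a cyclic ketone to a diene. Which atom is the carbonyl carbon? It is C2, double-bonded to O3, and its two other bonds run to C6 and C8. Each of those two carbons bears one hydrogen, and a chain of two methylene groups links them. What else stands beside them? C6 is bonded to C9, and C8 is bonded to C5, and C5 and C9 are the two alkene carbons of the ketone `[O:3]=[C:2]1[C@H:8]2CC[C@@H:6]1[C:9](C(F)F)=[C:5]2c1ccccc1`. C9 bears the difluoromethyl group, and C5 bears the phenyl group. Now count the rings: C5, C9, C6, C8 and the two methylene carbons make a six-membered ring, and C2 spans it from C6 to C8 as a one-atom bridge. Which bonds must go? C8-C2 breaks and C6-C2 breaks, two bonds, and C2 leaves with O3 as carbon monoxide, `[C-]#[O+]`, drawn with a triple bond between the two atoms. What happens in the six-membered ring? C8-C5 rises to a double bond, C9-C6 rises to a double bond, and C5-C9 drops to a single bond. You can read the result in the diene `FC(F)[C:9]1=[CH:6]CC[CH:8]=[C:5]1c1ccccc1`: C6 and C8 are its two ends, and C5 and C9 are its inner carbons. Barriers are told in electronic energy, at B3LYP-D3(BJ)/def2-SVP; a solvent model enters by single points alone, on the geometries optimised in the gas phase; as its zero a barrier has the reactant at its lowest located minimum. This step's barrier is 37.6 kcal/mol in a conductor-like polarizable continuum model of acetonitrile and 38.8 kcal/mol in the SMD (solvation model based on density) continuum model of acetonitrile: a change of +1.2 kcal/mol. Across the 453 steps counted in this class, the shifts centre on a median of +1.3 kcal/mol, with eight of ten inside +1.0 kcal/mol to +2.1 kcal/mol; this step is one of the counted; it lies within that span. For a further step that belongs to this class, the estimate of the barrier in the SMD model of acetonitrile is the value in the conductor-like model of acetonitrile plus 1.3 kcal/mol; that estimate has a margin of 0.8 kcal/mol, the farthest that the span runs from its median; no error of a continuum model is in that margin, only the spread of the shift; at 0.8 kcal/mol the margin is over half of the median's 1.3 kcal/mol: the rule says which way the barrier shifts rather than how far. Carried out on this step, the rule gives 37.6 kcal/mol plus 1.3 kcal/mol, that is 38.9 kcal/mol, beside 38.8 kcal/mol computed in the SMD model of acetonitrile, a distance of 0.1 kcal/mol, inside the margin; without the 1.3 kcal/mol of the rule the gap is 1.2 kcal/mol.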